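Which groups sit at the reacting atoms of `CC(=O)/[CH:2]=[CH:5]/[O:7][CH2:9][C:3]#[CH:1]>>CC(=O)[C@H:2]([CH:1]=[C:3]=[CH2:9])[CH:5]=[O:7]`? An acetyl group stands on C2, one end of the double bond C2-C5, and the terminal alkyne C3-C1 stands on the methylene carbon C9.

As drawn, from left to right, this step is a propargyl Claisen-type [3,3]-sigmatropic rearrangement to an allene.

What is the molecule on the left? It is one acyclic enol ether: C2 and C5 share a double bond, O7 links C5 to C9, and C3 and C1 share a triple bond.

What is the molecule on the right? It is one acyclic keto aldehyde. C2 is a stereocentre that carries the acetyl group, the aldehyde group C5-O7 and the allene, which runs from C1 through C3 to a methylene end at C9.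

Which bonds are new and which are gone? C2-C1 forms and O7-C9 breaks. C5-O7 rises to a double bond, C9-C3 rises to a double bond, C2-C5 drops to a single bond, and C3-C1, triple on the left, is double on the right.

What shape do the reacting atoms take at the transition state? They form a ring of six atoms, and the shape is s-cis: the non-reacting carbonyl group on C2 has its oxygen on the same side of its bond to C2 as the double bond C2-C5.

Throughout this class one molecule becomes another; each reaction energy is the difference between the reactant and the product, each at its lowest located minimum: what the product side has, less what the reactant side has; geometries, harmonic frequencies and energies are all computed at B3LYP-D3(BJ)/def2-SVP in the gas phase.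

For this step the calculation gives a reaction energy of -17.4 kcal/mol in electronic energy and of -18.7 kcal/mol with zero-point energy: its correction is -1.3 kcal/mol.

Zero-point energy is what vibrations hold even at absolute zero; no molecule is gained or lost here, so the correction reflects stiffer or softer vibrations, not more or fewer of them.

Over all 14,077 computed steps in which one molecule becomes another, whatever their class, none larger than 26 non-hydrogen atoms, the corrections centre on a median of 0.0 kcal/mol, with four in five between -0.9 kcal/mol and +1.8 kcal/mol; a step of an unknown class can go by its electronic reaction energy alone, give or take 1.8 kcal/mol.

In this one class 197 steps are counted: median correction -0.9 kcal/mol, four fifths of them between -1.2 kcal/mol and -0.3 kcal/mol; this step lies under that range.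

The class's rule gives a further step's reaction energy with zero-point energy as its electronic reaction energy less 0.9 kcal/mol, give or take 0.6 kcal/mol, that range's farthest reach from its median; a margin here is on the correction alone, not on the reaction energy's own accuracy.

On this step the coarser rule adds nothing: -17.4 kcal/mol against -18.7 kcal/mol computed, 1.3 kcal/mol apart, inside the coarser rule's margin of 1.8 kcal/mol.

By the class's median, -17.4 kcal/mol less 0.9 kcal/mol, the estimate for this step is -18.3 kcal/mol: a gap of 0.4 kcal/mol to the computed -18.7 kcal/mol, inside the class's margin of 0.6 kcal/mol; of the two the class's rule lands nearer; since the class's margin is the longer side of the class's range, a step beyond the end nearer the median can still lie inside that margin.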